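`COC(=O)[C:10]1=[C:8](C2CC2)[N:6](C)[C:7](=[O:9])[C:4]1=[O:5]`

Read the groups off the drawing: in the five-membered ring of the reactant, N6 bears a methyl group, C8 bears a cyclopropyl group, C10 bears a methyl ester, and the ring carbons C4 and C7 each bear a carbonyl oxygen, O5 on C4 and O9 on C7. The reaction as drawn is `COC(=O)[C:10]1=[C:8](C2CC2)[N:6](C)[C:7](=[O:9])[C:4]1=[O:5]>>COC(=O)[C:10](/[C:8](C1CC1)=[N:6]/C)=[C:4]=[O:5].[C-:7]#[O+:9]`.

As drawn, from left to right, this step is a loss of carbon monoxide from a pyrrole-2,3-dione to an imidoylketene.

The ring holds one carbon-carbon double bond, C10-C8, between the carbon with the ester and the carbon with the cyclopropyl group. N6 stands between C8 and C7, so the carbonyl carbon C7 is joined to nitrogen, and the carbonyl carbon C4 is joined to C10. C7 and C4 are bonded to each other: the two carbonyl groups are neighbours in the ring.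

Two bonds break, N6-C7 and C7-C4, and both belong to C7. C7 and O9 leave the ring as one unit, and the ring is open. That unit is carbon monoxide, `[C-:7]#[O+:9]`, drawn with a triple bond between C7 and O9, a negative formal charge on C7 and a positive one on O9. The other product is the open chain `C/[N:6]=[C:8](/[C:10](=[C:4]=[O:5])C(=O)OC)C1CC1`. N6-C8 rises to a double bond, and N6 now bears its methyl group and that double bond to C8, which still carries the cyclopropyl group. C10-C8 drops to a single bond. C4-C10 rises to a double bond, and the ketene carbon C4 stands between C10 and O5, with the methyl ester still on C10.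

On geometries from B3LYP-D3(BJ)/def2-SVP throughout: electronic energies in the gas phase, with barriers from the reactant at its lowest located minimum. From B3LYP-D3(BJ)/def2-SVP to ωB97M-V/def2-TZVP this step's barrier goes from 46.7 kcal/mol to 43.9 kcal/mol: by -2.8 kcal/mol. That move has a median of -2.6 kcal/mol in its class (84 steps computed alike) and runs from -3.9 kcal/mol to -1.6 kcal/mol in eight of ten: this step lies inside that span. The barrier at B3LYP-D3(BJ)/def2-SVP with the class's median added came within 1.3 kcal/mol of the barrier at ωB97M-V/def2-TZVP in eight of ten or more of these steps: allow for as much on a next step of the class. Tried on this step: 44.1 kcal/mol expected, 43.9 kcal/mol found at ωB97M-V/def2-TZVP: off by 0.2 kcal/mol, inside the allowance.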